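`CC(C)(C)[NH:4]/[N:3]=[CH:2]\[CH2:9]C`

We begin with the ring of five reacting atoms at the saddle point: H4, N4, N3, C2 and C9. On the board we write the step it belongs to: `CC(C)(C)[NH:4]/[N:3]=[CH:2]\[CH2:9]C>>CC(C)(C)[N:4]=[N+:3]=[CH-:2].C[CH3:9]`.

Let us read the two sides. On the left, H4 is bonded to N4, the tert-butyl group stands on N4, and C9 is the methylene carbon of the ethyl group on C2. On the right, the former H4 is bonded to C9, so the C9-H4 bond forms. C9-C2 breaks, and N4-H4 breaks. N4-N3, drawn single on the left, rises to a double bond on the right. One molecule goes in and two come out: one holds C2, N3, N4 and the tert-butyl group, and the other holds C9 and H4.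

We have the saddle point and the minima on both sides as optimised at B3LYP-D3(BJ)/def2-SVP, in gas phase. The levels B3LYP/def2-SVP and M06-2X/def2-TZVP are single points on those structures. How high is the barrier at the geometry's own level? What does each single point give? How far apart do these numbers stand?

Barriers are counted from the minimum at the reactant end of the path; unless something else is named they are given in electronic energy, in the gas phase, at B3LYP-D3(BJ)/def2-SVP. For our step the calculation gives an 82.4 kcal/mol barrier in electronic energy above the minimum at the reactant end of the path at B3LYP-D3(BJ)/def2-SVP in the gas phase. Next comes an 82.7 kcal/mol barrier in electronic energy above the minimum at the reactant end of the path at B3LYP/def2-SVP//B3LYP-D3(BJ)/def2-SVP in the gas phase. Then comes an 89.0 kcal/mol barrier in electronic energy above the minimum at the reactant end of the path at M06-2X/def2-TZVP//B3LYP-D3(BJ)/def2-SVP in the gas phase.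

Now we turn to the other end of the path. What separates the two minima? On the geometry's own level we write down a reaction energy of 40.4 kcal/mol in electronic energy between the minima at the two ends of the path at B3LYP-D3(BJ)/def2-SVP in the gas phase. Beside it goes a reaction energy of 39.1 kcal/mol in electronic energy between the minima at the two ends of the path at B3LYP/def2-SVP//B3LYP-D3(BJ)/def2-SVP in the gas phase. The third entry on the board is a reaction energy of 43.5 kcal/mol in electronic energy between the minima at the two ends of the path at M06-2X/def2-TZVP//B3LYP-D3(BJ)/def2-SVP in the gas phase.

Back to the barrier, and to the shifts, in the same order of levels. On the dispersion term, at B3LYP-D3(BJ)/def2-SVP, in electronic energy, the D3(BJ) dispersion term moves the barrier, counted from the minimum at the reactant end of the path, by 0.4 kcal/mol, which counts as about the same. For the remaining level, set against B3LYP-D3(BJ)/def2-SVP, M06-2X/def2-TZVP//B3LYP-D3(BJ)/def2-SVP raises the barrier, counted from the minimum at the reactant end of the path, by 6.7 kcal/mol, both in electronic energy in the gas phase.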